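`N#C[C:4]1=[C:2]([N+](=O)[O-])[C@H:6]2O[C@@H:7]1[CH:5]=[CH:9]2`

As drawn, both molecules carry a cyano group on C4 and differ only in the group on C2. The nitro member is `N#CC1=C([N+](=O)[O-])[C@@H]2C=C[C@H]1O2`, and the 2-fluorophenyl member is `N#CC1=C(c2ccccc2F)[C@@H]2C=C[C@H]1O2`. The fragmentation of the nitro member is drawn as `N#C[C:4]1=[C:2]([N+](=O)[O-])[C@H:6]2O[C@@H:7]1[CH:5]=[CH:9]2>>N#C[c:4]1[c:2]([N+](=O)[O-])[cH:6]o[cH:7]1.[CH:9]#[CH:5]`. In both molecules, an oxygen bridge joins C6 and C7, while C5 and C9 form the two-carbon bridge. Two bonds break, C6-C9 and C7-C5, and the products are a furan and acetylene. The varied group stands on neither breaking bond. It sits next to a reacting atom: C2 is bonded to C6, one end of C6-C9.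

From the structures one would expect the new furan ring to supply the driving force, with part of its pi-system already in place at the transition state. The forecaster reasoned that a nitro group conjugated through C2 should lower the energy of that developing ring. It reasoned that the 2-fluorophenyl group would be forced out of plane and would give little conjugative help. The forecaster argued that the nitro group should pull electron density from the C2-C4 double bond and ease the stretching of the bridge bonds. It judged that the nitro group would help the reactant less than the flattening transition state. The forecaster expected the nitro member to have the lower barrier, and it guessed a definite size for the gap.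

The level here is ωB97M-V/def2-TZVP//B3LYP-D3(BJ)/def2-SVP in the gas phase and the kind of energy electronic energy, save where another is named; a barrier is measured from the reactant at its lowest located minimum. On the direction of the effect, the blind forecast that the nitro member would have the lower barrier holds: the barrier in electronic energy above the reactant at its lowest located minimum at ωB97M-V/def2-TZVP//B3LYP-D3(BJ)/def2-SVP in the gas phase for the nitro member, 41.4 kcal/mol, is lower than that for the 2-fluorophenyl member, 43.1 kcal/mol. The blind forecast of 3.0 kcal/mol for the gap by which the nitro member would lie below the other, both barriers taken in electronic energy above the reactant at its lowest located minimum at ωB97M-V/def2-TZVP//B3LYP-D3(BJ)/def2-SVP in the gas phase, came out 1.3 kcal/mol too large, which counts as a hit. In the calculation, the barrier in electronic energy above the reactant at its lowest located minimum at ωB97M-V/def2-TZVP//B3LYP-D3(BJ)/def2-SVP in the gas phase of the nitro member lies 1.7 kcal/mol below that of the 2-fluorophenyl member. For comparison, the barrier in electronic energy above the reactant at its lowest located minimum at B3LYP-D3(BJ)/def2-SVP in the gas phase for the nitro member, 37.1 kcal/mol, is lower than that for the 2-fluorophenyl member, 39.1 kcal/mol.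

The transition states come next. C6 is bonded to C2, the atom that carries the varied group, and the bond to ask about at this point is C6-C9. The optimised structures show that C6-C9 at the transition state of the nitro member, 2.09 Å, is shorter than that bond at the transition state of the 2-fluorophenyl member, 2.16 Å. The other breaking bond stands at C7, which is bonded to C4, and here C7-C5 at the transition state of the 2-fluorophenyl member, 2.16 Å, is shorter than that bond at the transition state of the nitro member, 2.21 Å. Within the nitro member, C7-C5 at the transition state of the nitro member, 2.21 Å, is longer than C6-C9, 2.09 Å. Within the 2-fluorophenyl member, C6-C9 at the transition state of the 2-fluorophenyl member, 2.16 Å, and C7-C5, 2.16 Å, are about the same.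

For the progress of these bonds, by bond order is meant the Wiberg bond order in the IAO basis, at B3LYP-D3(BJ)/def2-SVP. At the transition state of the 2-fluorophenyl member, C6-C9 and C7-C5 are about equally far along. Across the pair, the two members are about the same in the mean share of their change in bond order that the two breaking bonds have made and the synchronicity, all at the transition state. The transition state is late in both members.

Now the end of the step, where the two sides stand as separate molecules: the reaction energy in electronic energy between the separate, relaxed molecules of the two sides at ωB97M-V/def2-TZVP//B3LYP-D3(BJ)/def2-SVP in the gas phase for the 2-fluorophenyl member, 19.6 kcal/mol, is higher than that for the nitro member, 17.4 kcal/mol.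

Does the C6-C9 distance at the transition state go along with the barrier in this pair?

In this pair the lower barrier in electronic energy above the reactant at its lowest located minimum at ωB97M-V/def2-TZVP//B3LYP-D3(BJ)/def2-SVP in the gas phase goes with the shorter C6-C9 distance at the transition state.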